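Start with the drawing, the way I read any substrate before planning a step: `CC/[CH:3]=[CH:8]/COC/[CH:9]=[CH:5]/[CH:1]=[CH2:7]>>CC[C@H:3]1[CH2:7][CH:1]=[CH:5][C@@H:9]2COC[C@@H:8]21`. The left-hand side is one open chain. C3 carries an ethyl group and is double-bonded to C8. C8 carries a methylene group, and that leads through an oxygen atom and a second methylene group to C9. C9 is double-bonded to C5, C5 is singly bonded to C1, and C1 is double-bonded to C7, a methylene end with only hydrogen on it. C1 and C5 carry hydrogen and no other group. The substituents on the reacting carbons are therefore the ethyl group on C3 and the oxygen-containing link between C8 and C9.

As drawn, from left to right, this step is an intramolecular Diels-Alder reaction.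

On the right-hand side, two new bonds have formed: C7-C3 and C9-C8. C1-C5 rises to a double bond. C7-C1, C5-C9 and C3-C8 drop to a single bond. The product has a six-membered carbon ring, fused at C9-C8 to a five-membered ring that holds the oxygen atom, and the ethyl group stays on C3.

Two things cannot be read from the drawing. How high is the barrier to this step? And how far do the barrier and the reaction energy differ from one level of theory to another?

The saddle point and the minima on both sides were optimised at B3LYP-D3(BJ)/def2-SVP, and every other level in this account is a single point on those geometries. The saddle point is cis: the two rings meet at a reacting carbon-carbon bond, and the ring fusion there is cis. The level is B3LYP-D3(BJ)/def2-SVP in the gas phase, the energies are given in electronic energy and a barrier is counted from the reactant at its lowest located minimum, unless something else is named. The geometry's own level gives a barrier of 23.3 kcal/mol at B3LYP-D3(BJ)/def2-SVP in the gas phase, in electronic energy, above the reactant at its lowest located minimum. For the full change from open chain to fused rings, the calculation has a reaction energy of -34.5 kcal/mol at B3LYP-D3(BJ)/def2-SVP in the gas phase, in electronic energy, between the reactant and the product, each at its lowest located minimum.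

Now keep the functional and take the other two basis sets, one at a time. The first single point comes to a barrier of 22.1 kcal/mol at B3LYP-D3(BJ)/6-31G(d)//B3LYP-D3(BJ)/def2-SVP in the gas phase, in electronic energy, above the reactant at its lowest located minimum. Beside it stands a reaction energy of -35.1 kcal/mol at B3LYP-D3(BJ)/6-31G(d)//B3LYP-D3(BJ)/def2-SVP in the gas phase, in electronic energy, between the reactant and the product, each at its lowest located minimum. Going from B3LYP-D3(BJ)/def2-SVP to B3LYP-D3(BJ)/6-31G(d)//B3LYP-D3(BJ)/def2-SVP, in electronic energy in the gas phase, lowers the barrier, counted from the reactant at its lowest located minimum, by 1.2 kcal/mol.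

The second basis set brings a barrier of 25.4 kcal/mol at B3LYP-D3(BJ)/def2-TZVP//B3LYP-D3(BJ)/def2-SVP in the gas phase, in electronic energy, above the reactant at its lowest located minimum. The same single points yield a reaction energy of -28.7 kcal/mol at B3LYP-D3(BJ)/def2-TZVP//B3LYP-D3(BJ)/def2-SVP in the gas phase, in electronic energy, between the reactant and the product, each at its lowest located minimum. Going from B3LYP-D3(BJ)/def2-SVP to B3LYP-D3(BJ)/def2-TZVP//B3LYP-D3(BJ)/def2-SVP, in electronic energy in the gas phase, raises the barrier, counted from the reactant at its lowest located minimum, by 2.1 kcal/mol.

Two levels remain, and both keep that last basis set and change the functional. The first of them has a barrier of 27.4 kcal/mol at M06-2X/def2-TZVP//B3LYP-D3(BJ)/def2-SVP in the gas phase, in electronic energy, above the reactant at its lowest located minimum. For the product it yields a reaction energy of -35.0 kcal/mol at M06-2X/def2-TZVP//B3LYP-D3(BJ)/def2-SVP in the gas phase, in electronic energy, between the reactant and the product, each at its lowest located minimum. Going from B3LYP-D3(BJ)/def2-SVP to M06-2X/def2-TZVP//B3LYP-D3(BJ)/def2-SVP, in electronic energy in the gas phase, raises the barrier, counted from the reactant at its lowest located minimum, by 4.1 kcal/mol.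

The last functional gives the step a barrier of 27.7 kcal/mol at ωB97M-V/def2-TZVP//B3LYP-D3(BJ)/def2-SVP in the gas phase, in electronic energy, above the reactant at its lowest located minimum. Its figure for the product is a reaction energy of -38.2 kcal/mol at ωB97M-V/def2-TZVP//B3LYP-D3(BJ)/def2-SVP in the gas phase, in electronic energy, between the reactant and the product, each at its lowest located minimum. Going from B3LYP-D3(BJ)/def2-SVP to ωB97M-V/def2-TZVP//B3LYP-D3(BJ)/def2-SVP, in electronic energy in the gas phase, raises the barrier, counted from the reactant at its lowest located minimum, by 4.4 kcal/mol.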